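Read the groups around the reacting atoms in this step as drawn: `[NH:3]=[CH2:2].CC(C)(O)[CH:7]([OH:4])[CH2:5]C>>C[CH2:5][CH2:2][NH2:3].CC(C)(O)[CH:7]=[O:4]`. The steps of its class are taken from two public data sets and computed anew: those in which the same pattern of bonds between the same elements forms, breaks and changes in order.

The molecule `[CH2:2]=[NH:3]` is methanimine, the plainest imine there is: C2 carries two hydrogens, N3 carries one, a double bond joins them, and neither atom has a carbon substituent. The molecule `C[CH2:5][CH:7]([OH:4])C(C)(C)O` is a diol whose two hydroxyl groups stand on neighbouring carbons. C7 is the secondary alcohol carbon. It bears one hydrogen, the hydroxyl group made up of O4 and H4, an ethyl group attached through C5, and a tertiary carbon. That tertiary carbon carries two methyl groups and the second hydroxyl group, and none of its bonds changes. C5 is a methylene carbon with one methyl group on it. No atom carries a formal charge as drawn.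

Two bonds form and two break. C7-C5 breaks and C2-C5 forms, so the ethyl group passes from the alcohol carbon C7 to the imine carbon C2. O4-H4 breaks and N3-H4 forms, so the hydroxyl hydrogen passes from oxygen to nitrogen. In the same step C7-O4 rises to a double bond and C2-N3 drops to a single bond. At the saddle point the reacting atoms C2, N3, H4, O4, C7 and C5 form a ring of six atoms.

What is new on the right is this: in the primary amine `C[CH2:5][CH2:2][NH2:3]`, C2 now bears the ethyl group and N3 bears two hydrogens; in the aldehyde `CC(C)(O)[CH:7]=[O:4]`, C7 keeps its hydrogen and the tertiary carbon, with its hydroxyl group intact, and now bears a double bond to O4.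

Geometries from B3LYP-D3(BJ)/def2-SVP; on them electronic energies in the gas phase, barriers from the separated molecules.

This step's barrier is 63.7 kcal/mol at M06-2X/def2-TZVP and 64.5 kcal/mol at ωB97M-V/def2-TZVP: it moves by +0.8 kcal/mol.

The 130 steps of its class computed alike show +0.6 kcal/mol in the median for that change, eight of ten between -0.6 kcal/mol and +1.4 kcal/mol: this step lies inside that span.

For a next step of this class computed alike: add the class's median to the barrier at M06-2X/def2-TZVP and allow for 1.2 kcal/mol: in eight of ten or more of these steps the sum lay that near the barrier at ωB97M-V/def2-TZVP.

On this step itself 63.7 kcal/mol with the median added gives 64.3 kcal/mol, 0.2 kcal/mol from the 64.5 kcal/mol at ωB97M-V/def2-TZVP: within that allowance; without the median added the miss is 0.8 kcal/mol; this step is one of the 130 steps counted.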